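Start with the drawing, and with the groups at the reacting atoms: `CC(=O)OC[C:3](COC(C)=O)=[O+:4][O-:2].C[OH:1]>>CC(=O)OC[C:3](COC(C)=O)([O:4][OH:2])[O:1]C`. As drawn, from left to right, this step is an addition of the O-H bond of a single water or alcohol molecule across a carbonyl oxide, computed in the gas phase.

What sits on C3, the carbon that reacts? Two methylene groups, and each of them carries an acetate ester through its oxygen. The two arms on C3 are drawn alike. C3 also holds a double bond to O4, which bears the formal plus charge, and O4 is joined to the terminal O2, which bears the formal minus charge. And the partner? It is methanol, `C[OH:1]`, where O1 carries a methyl group and H1.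

Now turn to the product side. You find one molecule, `C[O:1][C:3](COC(C)=O)(COC(C)=O)[O:4][OH:2]`, and it has no formal charges. What is new in it? Two bonds form. C3-O1 is a new bond, and it places a methoxy group on C3. O2-H1 is the other new bond, and it gives a hydroperoxy group on C3, with O4 bound to C3, O2 bound to O4, and the former H1 on O2.

What is gone? One bond breaks: O1-H1 is lost from the methanol, and H1 passes from O1 to O2. C3-O4 drops to a single bond. Which neighbours does C3 have in the product? You count four: the two methylene carbons, O1 and O4.

By reaction energy is meant the difference between the separate, relaxed molecules of the two sides; only the level of the energy changes: the geometries are those of B3LYP-D3(BJ)/def2-SVP; the energies are electronic, in the gas phase. From B3LYP-D3(BJ)/def2-SVP to B3LYP-D3(BJ)/def2-TZVP this step's reaction energy goes from -47.6 kcal/mol to -39.7 kcal/mol; the shift is +7.9 kcal/mol. Among the 95 steps counted for this class, the median shift is +8.8 kcal/mol, with eight of ten between +6.6 kcal/mol and +10.3 kcal/mol; this step is among those counted and lies inside that span. On a further step of the class, add 8.8 kcal/mol to the value at B3LYP-D3(BJ)/def2-SVP, and the result estimates its reaction energy at B3LYP-D3(BJ)/def2-TZVP, usually to within 2.2 kcal/mol (how far the span above reaches from its median); that margin is on the change of level alone. On this step: -47.6 kcal/mol plus 8.8 kcal/mol gives -38.8 kcal/mol, where B3LYP-D3(BJ)/def2-TZVP gives -39.7 kcal/mol, 0.9 kcal/mol away, inside the margin.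

How often such an estimate holds was counted on some computed cases of the class; for further cases it may hold less often.

B3LYP-D3(BJ)/def2-TZVP puts this step's reaction energy too high: on the same geometries ωB97M-V/def2-TZVP gives -48.3 kcal/mol.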